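`C[C:1](/[CH:2]=[C:3](/C(F)F)[CH:9]=[CH2:8])=[C:6]=O`

What has to be made and broken between C6, C8 and their neighbours in `C[C:1](/[CH:2]=[C:3](/C(F)F)[CH:9]=[CH2:8])=[C:6]=O>>C[C:1]1=[CH:2][C:3](C(F)F)=[CH:9][CH2:8][C:6]1=O`? The step drawn here, read from left to right, is a six-electron ring closure of a dienylketene to a cyclohexa-2,4-dienone. One bond forms, C6-C8, and none breaks. On the left you have an open chain that ends in a ketene: C6 carries the oxygen by a double bond and is doubly bonded to C1 as well. C1 bears a methyl group and is singly bonded to C2. C2, with one hydrogen, is doubly bonded to C3. C3 bears the difluoromethyl group and is singly bonded to C9. C9, with one hydrogen, is doubly bonded to C8, a methylene end. What happens to the double bonds? C6-C1 drops to a single bond, C2-C3 drops to a single bond and C9-C8 drops to a single bond, while C1-C2 rises to a double bond and C3-C9 rises to a double bond. And on the right? The new bond C6-C8 closes a six-membered carbon ring, in which C6 is a carbonyl carbon and C8 a ring methylene. Geometries from B3LYP-D3(BJ)/def2-SVP; on them electronic energies in the gas phase, barriers from the reactant at its lowest located minimum. Between B3LYP-D3(BJ)/def2-SVP and B3LYP-D3(BJ)/def2-TZVP this step's barrier moves by +0.4 kcal/mol: from 9.7 kcal/mol to 10.1 kcal/mol. Computed alike, 127 steps of its class show a median move of +1.3 kcal/mol; the middle eight tenths reach from +0.9 kcal/mol to +1.9 kcal/mol: this step lies under the lower end of that span. The class's median added to the barrier at B3LYP-D3(BJ)/def2-SVP estimates the barrier at B3LYP-D3(BJ)/def2-TZVP for a next step computed alike, 0.6 kcal/mol being the allowance: it held in eight of ten or more of these steps. This step's own barriers, 9.7 kcal/mol at B3LYP-D3(BJ)/def2-SVP and 10.1 kcal/mol at B3LYP-D3(BJ)/def2-TZVP, differ by 0.4 kcal/mol; counting the median in, the sum is 11.0 kcal/mol, the distance 0.9 kcal/mol: outside the allowance; here the barrier at B3LYP-D3(BJ)/def2-SVP taken as it is lies nearer than the sum. This step is one of the 127 steps counted.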